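`C[C:6](=[O:1])[O:9][C@:7](C)(c1ccccc1)[CH3:4]>>C[C:6]([OH:1])=[O:9].C[C:7](c1ccccc1)=[CH2:4]`

`C[C:6](=[O:1])[O:9][C@:7](C)(C=O)[CH3:4]>>C[C:6]([OH:1])=[O:9].C[C:7](C=O)=[CH2:4]`

As drawn, from left to right, either reaction is an ester pyrolysis (syn elimination of an acid from a carboxylic or carbonic ester).

Same in both: an acetate ester of a tertiary alcohol. The acetyl carbon C6 carries the carbonyl oxygen O1 and the ester oxygen O9, and O9 is joined to the tertiary carbon C7. C7 also holds the methyl carbon C4, whose hydrogen H4 is the one in play, plus a second methyl group that takes no part.

The bond changes are shared as well. H4-O1 forms, H4-C4 breaks and C7-O9 breaks. C4-C7 rises to a double bond, O9-C6 rises to a double bond, and C6-O1 drops to a single bond.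

The one difference is the remaining group on C7: the phenyl member has a phenyl ring there, the formyl member a formyl group. Either way the group sits directly on C7, an atom that loses a bond, and none of the group's own bonds forms or breaks.

Products: both members give acetic acid, with O1, H4 and O9 in its acid group, plus an alkene. That alkene is alpha-methylstyrene from the phenyl member and methacrolein from the formyl member.

No lower barrier is named where the two lie within 1.0 kcal/mol; the barriers are told in electronic energy, all of them at B3LYP-D3(BJ)/def2-SVP; a barrier means, for both members, the height above the reactant at its lowest located minimum; the geometries come from the gas phase for both media.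

The phenyl member comes to a barrier of 37.9 kcal/mol in the gas phase, the formyl member to one of 43.2 kcal/mol: the phenyl member has the lower one, by 5.3 kcal/mol.

The barriers in a conductor-like polarizable continuum model of acetonitrile are 36.4 kcal/mol for the phenyl member and 43.3 kcal/mol for the formyl member: the phenyl member has the lower one, by 6.9 kcal/mol.

From the gas phase to the conductor-like model of acetonitrile the phenyl member's barrier moves by -1.5 kcal/mol and the formyl member's by +0.1 kcal/mol; the gap between the two, counted as the formyl member's barrier less the phenyl member's, changes from +5.3 kcal/mol to +6.9 kcal/mol, by 1.6 kcal/mol.

For the 157 pairs counted in this class, which 169 reactions make up, a gap moves by 0.6 kcal/mol in the median where a barrier moves by 0.6 kcal/mol (sizes alone), and by 1.4 kcal/mol or less in eight pairs of ten; of the 105 pairs whose gap is called in the gas phase, the order is kept in the conductor-like model of acetonitrile by 99, turned round by none and too close to call for 6; this pair is one of those counted.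

Where a further pair of the class comes in, the gap in the gas phase carries over to the conductor-like model of acetonitrile as it is, within 1.4 kcal/mol in eight cases of ten; against a gap's 0.6 kcal/mol, a barrier's own median move is 0.6 kcal/mol: no more; these numbers are on the change of medium alone, not on how true the continuum model is.

Here the gap moves by 1.6 kcal/mol and so lies beyond the 1.4 kcal/mol that eight of ten keep; and the order stands: the lower barrier is the phenyl member's in the gas phase and in the conductor-like model of acetonitrile.

How often such an estimate holds was counted on some computed cases of the class; for further cases it may hold less often.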